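Question: how does the acetyl group of `[H]/N=C(N)\C(N)=N/C(C)=O` pass from nitrogen to carbon while cyanamide is expelled, where on the path does the transition state lie, and how high is the barrier?

Start with the groups on the reacting atoms. In `[H]/N=[C:1](N)\[C:7](N)=[N:8]/[C:2](C)=O` the carbon C1 carries an imino group and an amino group and is joined to C7. The carbon C7 carries an amino group of its own and is doubly bonded to N8. The nitrogen N8 is joined to C2, the carbonyl carbon of an acetyl group, which also bears a methyl group. The products are `[H]/N=[C:1](/N)[C:2](C)=O` and `N[C:7]#[N:8]`. In the ketone product C2 sits on C1, so C2-C1 forms. The cyanamide keeps C7 and N8, so C7-C1 breaks and C2-N8 breaks. The atoms C1, C7, N8 and C2 make up a ring of four atoms at the transition state.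

From the structures alone, the forecaster reasoned that the acetyl carbon would have to be bonded to its old nitrogen and its new carbon at once, with poor overlap. It thought that the amino group on C7 and the carbonyl group on C2 would help somewhat, but it judged that C1 should be a weak nucleophile. A high barrier, of the size usual for thermal four-centre shifts, was therefore expected. On the sequence, the forecaster expected the attack of C1 on C2 to come before the rupture of C7-C1, since in the forecaster's view C1 would first secure its new partner. The transition state was expected to be central. The path was expected to pass over one transition state but in two stages, with bond making followed by fragmentation.

Now the calculation. On conventions, what follows is electronic energy at B3LYP-D3(BJ)/def2-SVP in the gas phase wherever nothing else is named, with each barrier counted from the minimum at the reactant end of the path. For the bonds, the bond orders are of Wiberg's kind, in the IAO basis and the charges are IAO charges.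

Look at the four-atom ring near the reactant end of the path: at 2% of the stretch of the path in which the bonds change the electronic energy at B3LYP-D3(BJ)/def2-SVP in the gas phase is 22.7 kcal/mol above the minimum at the reactant end of the path, with C2-C1 at 2.44 Å (bond order 0.01), C7-C1 at 1.56 Å (0.91), C2-N8 at 1.42 Å (1.03).

The next thing to ask is where the top of the path lies. In the computed path the transition state comes at 52% of the stretch of the path in which the bonds change. On its position, the blind forecast that the transition state would be central holds: judged by how far the bond changes have come, the transition state is central. At that point C7-C1 is further along than C2-C1 at the transition state, and C2-N8 and C2-C1 are about equally far along at the transition state.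

How high is the top? The path itself has a barrier in electronic energy above the minimum at the reactant end of the path at B3LYP-D3(BJ)/def2-SVP in the gas phase that comes to 91.1 kcal/mol. A single-point energy on the same geometries yields a barrier in electronic energy above the minimum at the reactant end of the path at ωB97M-V/def2-TZVP//B3LYP-D3(BJ)/def2-SVP in the gas phase that comes to 88.6 kcal/mol. The blind forecast of 42.0 kcal/mol for the barrier in electronic energy above the minimum at the reactant end of the path at B3LYP-D3(BJ)/def2-SVP in the gas phase lies 49.1 kcal/mol under the calculated value.

Beyond the top, look at the link between the two fragments and at the new carbon-carbon bond: at 77% of the stretch of the path in which the bonds change the electronic energy at B3LYP-D3(BJ)/def2-SVP in the gas phase is 65.4 kcal/mol above the minimum at the reactant end of the path, with C2-C1 at 1.73 Å (bond order 0.77), C7-C1 at 2.34 Å (0.04), C2-N8 at 1.93 Å (0.25).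

What remains is the sequence of the bond changes. Along the path C7-C1 reaches half of its change at 44% of the stretch of the path in which the bonds change, while C2-C1 reaches half of its change at 54% of that stretch. For the third bond, C2-N8 reaches half of its change at 53% of that stretch. As to which of the two carbon-carbon bonds goes ahead, the blind forecast that C2-C1 would change before C7-C1 along the path has the numbers leaning against it: they put C7-C1 ahead, though not by enough on every measure for a firm call. Regarding the course of the path as a whole, the forecast that the path would run in two stages does not hold: along the path the bonds change in one stage.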